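`C/[C:8](O)=[C:6](/N)[CH2:2][CH:9]=O`

On seeing the structures, the forecaster thought of a shift of the formyl carbon C9 from one end of a three-carbon unit to the other. The reactant `C/[C:8](O)=[C:6](/N)[CH2:2][CH:9]=O` and the product `C[C@:8](O)([CH:9]=O)[C:6](N)=[CH2:2]` differ in four bonds. C2-C9 breaks and C8-C9 forms. C8-C6 drops to a single bond and C2-C6 rises to a double bond. The reacting atoms C2, C6, C8 and C9 make up a ring of four at the saddle point.

The forecaster reasoned that a four-membered arrangement would give poor orbital overlap, so that the shift should be costly in itself. It reasoned further that the hydroxyl group on C8 and the amino group on C6 would make C8 nucleophilic toward the migrating carbon, though it was mistaken about the hydroxyl group, whose donation enriches C6 rather than C8. The carbonyl oxygen on C9 was thought to take up electron density where the old bond is stretched. To the forecaster, this push and pull should bring the barrier below that of a bare hydrocarbon shift, and its guess for the barrier was set on that balance. The forecaster pictured both partial bonds to C9 as long at the transition state, and it guessed that the breaking bond would be the longer of the two. Seeing the two changes as about equally advanced, the forecaster judged that the transition state would be central.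

The geometry of the saddle point comes before any energy. The calculation gives C8-C9 at 1.82 Å and C2-C9 at 1.83 Å at the transition state. A word on the electronic quantities is needed: bond orders are Wiberg bond orders in the IAO basis and charges are IAO charges, at B3LYP-D3(BJ)/def2-SVP on the data set's geometries. For the two bonds to the migrating carbon the calculation gives C8-C9 with a bond order of 0.59 at the transition state and C2-C9 with a bond order of 0.62. The two bonds of the three-carbon unit appear as C2-C6 with a bond order of 1.15 and C8-C6 with a bond order of 1.11. On how far each bond to C9 has come: C8-C9 stands at 62% of its change in bond order, and C2-C9 stands at 38% of its change in bond order. By this measure the forming bond is further along than the breaking bond, whereas the forecaster had seen the two changes as about equally advanced. For the pair as a whole, the two forming and breaking bonds have made 50% of their change in bond order on average. The charges that the calculation gives are 0.20 e on C9, -0.38 e on C2 and 0.13 e on C8.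

The question of height needs a convention: energies are given in electronic energy at B3LYP-D3/TZVP in the gas phase, unless something else is named, and a barrier is counted from the reactant as the data set optimised it on its own. The energies are the RGD1 data set's own, at B3LYP-D3/TZVP; the set assigned the saddle point to this reaction with a trained classifier and reports no path followed from it at a DFT level; bond orders and charges are ours, at B3LYP-D3(BJ)/def2-SVP on the data set's geometries. The calculation gives a barrier of 44.3 kcal/mol in electronic energy at B3LYP-D3/TZVP in the gas phase (above the reactant as the data set optimised it on its own). Between the two sides it gives a reaction energy of -0.7 kcal/mol in electronic energy at B3LYP-D3/TZVP in the gas phase (between the molecules of the two sides, each as the data set optimised it on its own). For the way back it gives a 45.0 kcal/mol reverse barrier in electronic energy at B3LYP-D3/TZVP in the gas phase (above the product as the data set optimised it on its own).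

The verdicts can be taken item by item. On the height: the blind forecast of 38.0 kcal/mol for the barrier in electronic energy at B3LYP-D3/TZVP in the gas phase (above the reactant as the data set optimised it on its own) came out 6.3 kcal/mol too low. On the forming bond: the blind forecast of 2.20 Å for C8-C9 at the transition state came out 0.38 Å too long. On the breaking bond: the forecast of 2.25 Å for C2-C9 came out 0.42 Å too long. On the position of the saddle point between the two sides: the blind forecast that the transition state would be central holds: the transition state is central.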